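`COC(=O)[c:8]1[n:1][n:2][n:6](-c2ccc(Br)cc2)[n:3]1`

Take the bonds C8-N1, N6-N2, C8-N3 and N2-N1, and ask of each what becomes of it across `COC(=O)[c:8]1[n:1][n:2][n:6](-c2ccc(Br)cc2)[n:3]1>>COC(=O)[C:8]#[N+:3][N-:6]c1ccc(Br)cc1.[N:1]#[N:2]`. The step drawn here, read from left to right, is a loss of dinitrogen from a 2,5-disubstituted tetrazole to a nitrile imine. Now read the reactant, `COC(=O)[c:8]1[n:1][n:2][n:6](-c2ccc(Br)cc2)[n:3]1`, slowly. It is a tetrazole: a five-membered ring of four nitrogens and one carbon. Walk round it by the labels and you pass C8, N1, N2, N6 and N3, and then you are home at C8.

What sits on these atoms? C8 carries a methyl ester group, attached through its carbonyl carbon. N6 carries a para-bromophenyl group. N1, N2 and N3 carry no substituent at all. The two substituted atoms of the ring are separated by N3 on one side, and by N1 and N2 on the other.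

Which bonds break? Two of them: C8-N1 and N6-N2. What do those two cuts do to the ring? They open it in two places, and it comes apart into two fragments. One fragment holds N1 and N2 alone, and that is dinitrogen, `N#N`. The other holds C8, N3 and N6 with both substituents, and that is the open chain `COC(=O)[C:8]#[N+:3][N-:6]c1ccc(Br)cc1`. Of the five ring atoms, then, three end up in the chain and two in the small molecule.

Does any new bond form? None does: every pair of atoms bonded in the products is already bonded in the ring. What changes on the remaining links is their order. C8-N3 rises to a triple bond. N2-N1 rises to a triple bond as well. N3 and N6 stay joined, and the chain as drawn has a formal positive charge on N3 and a formal negative charge on N6, while the ring as drawn has no formal charges.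

And the substituents? The bonds inside the ester group and inside the para-bromophenyl group are the same on both sides of the arrow. The ester group stays on C8, and the para-bromophenyl group stays on N6.

So how far along the path have the two breaking bonds come at the saddle point?

A bond's progress is the share made of its change in Wiberg bond order from end to end of the path; the energies, electronic, in the gas phase, at B3LYP-D3(BJ)/def2-SVP, count from the minimum at the reactant end of the path. 35.1 kcal/mol up to the saddle point, +14.2 kcal/mol from end to end of the path. The saddle point in numbers: C8-N1 1.79 Å (bond order 0.49) and N6-N2 2.38 Å (bond order 0.20). 74%: so far, on the mean, the two breaking bonds have come at the saddle point; over 256 steps of the class, computed alike, the median is 68%, and the middle eight tenths run from 67% to 70%: this step lies over the upper end of that span. Of these steps the half with a reaction energy of +19.1 kcal/mol or under has its saddle points at a median of 68%, the other half at 68%: within a point of each other: in this class the two halves do not part; this step is of the less uphill half. Beside two other classes computed alike, from the most downhill on, each with its median reaction energy and the median of how far the bonds have come at its saddle points: a 1,5-electrocyclisation of an N-vinyl nitrile imine, 104 steps: -39.9 kcal/mol, 26%; a hetero-Diels-Alder reaction of a heterodiene with an alkene, 153 steps: -28.7 kcal/mol, 36%; this step's class, 256 steps: +19.1 kcal/mol, 68%. On a next step of this step's class allow for 2 points to either side of the class's median: eight of ten or more of its steps lie within that. At the more reliable ωB97M-V/def2-TZVP the median reaction energy for the 1,5-electrocyclisation of an N-vinyl nitrile imine would be about -51 kcal/mol in place of -39.9 kcal/mol.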